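`COc1cc2[nH][c:5]([CH3:8])[c:9](-[c:6]3[c:3]([F:7])ccc[c:10]3[F:2])[c:4](=[O:1])c2cc1Cl`

How high is the barrier to turning the difluorophenyl ring about C9-C6? An answer begins with the drawing.

`COc1cc2[nH][c:5]([CH3:8])[c:9](-[c:6]3[c:3]([F:7])ccc[c:10]3[F:2])[c:4](=[O:1])c2cc1Cl`

The moving bond is C9-C6, which joins the quinolone ring to the difluorophenyl ring. No bond forms or breaks: this is a rotation around the bond between two aromatic rings, by way of the flat form. An answer to the question starts with the atoms on either side of that bond. Around C9-C6, C4 bears a carbonyl oxygen, C5 bears a methyl group, C3 bears a fluorine and C10 bears a fluorine. The methoxy and chloro groups sit on the fused benzene ring, away from the moving bond. Behind both geometries and energies stands OrbMol v2, which is a neural network potential.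

A forecaster saw only the drawing and the motion, and noted that every flanking position was occupied. The forecaster therefore placed the ring planes almost at right angles at the start. The phenyl ring was symmetric, which made a right angle a natural resting arrangement, and the link between the rings seemed too weak to pull the structure far from it, though the unlike methyl and carbonyl sides allowed a small tilt. To pass through the plane, the forecaster reasoned, both edges had to get by at once, F7 past the methyl group on C5 and F2 past O1. Fluorine was small, which made this milder than a passage of methyl groups, yet the methyl contact remained a real squeeze, and the meeting of fluorine and oxygen added an electrostatic push left unscreened in the gas phase. The forecaster allowed for some relief, with the oxygen splaying, the bond bending out of plane and the rings buckling, and counted on little gain from conjugation at the flat form. The final call was a moderately high barrier, with the chloro and methoxy groups playing no part.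

Take the geometry first, following the ring planes through the turn. The angle between the two ring planes goes from about 65° before the turn to 5° in the transition structure and to about 65° after the turn. On the starting geometry, the verdict reads as follows. The guess for the twist at the start, 86°, lay about 21° too wide. Turn next to the edges that pass each other in the middle of the motion. At the saddle point C5 faces C3 and C4 faces C10, and the dihedral angle C5-C9-C6-C10 measures 179° at the saddle point. On the edge where C5 faces C3, the closest contact at the saddle point is H8···F7 at 2.24 Å, and on the edge where C4 faces C10, the closest contact at the transition state is O1···F2 at 2.43 Å. C9-C6 moves from 1.48 Å through 1.49 Å at the saddle point to 1.48 Å. The potential was fitted to ωB97M-V with def2-TZVPD. The angle C5-C9-C6 moves from 122° before the turn to 127° in the transition structure and to 122° after the turn.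

Energy is the last item, and it answers the opening question. Gas-phase electronic energy is meant, measured from the starting minimum. Turning the difluorophenyl ring through the saddle point carries a barrier of 27.6 kcal/mol. The path began from a single initial conformer. Set against that figure, the forecast stands as follows. The guess for the barrier, 18.0 kcal/mol, turned out 9.6 kcal/mol too low. The ends of the turn are drawn alike, and their energies can be compared directly. End minus start comes to 0.1 kcal/mol, and the two count as level. A final remark concerns the direction of the motion. A turn in the opposite sense is equivalent in the drawing, as one ring is symmetric about the axis, and was not computed.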